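`CC[N:2]=[N+:3]=[N-:8].C[C:7]1=[C:6](C)C(=O)OC1=O>>CC[N:2]1[N:3]=[N:8][C@:6]2(C)C(=O)OC(=O)[C@:7]12C`

`C[N:2]=[N+:3]=[N-:8].C[C:7]1=[C:6](C)C(=O)OC1=O>>C[N:2]1[N:3]=[N:8][C@:6]2(C)C(=O)OC(=O)[C@:7]12C`

Taken from left to right as drawn, the one reaction is a 1,3-dipolar cycloaddition of an azide to an alkene and so is the other.

The one change between the two reactions is the group on N2: an ethyl group in the ethyl member, a methyl group in the methyl member. On the left-hand side of each reaction stand two separate molecules. One is the azide, `CC[N:2]=[N+:3]=[N-:8]` in the ethyl member and `C[N:2]=[N+:3]=[N-:8]` in the methyl member: a chain of the three nitrogen atoms N2, N3 and N8, with a formal positive charge on N3 and a formal negative charge on N8. The other, in both members, is `C[C:7]1=[C:6](C)C(=O)OC1=O`, a five-membered ring of two carbonyl carbons, a ring oxygen, C6 and C7, with a double bond between C7 and C6 and a methyl group on each of these two atoms. On the right-hand side stands one molecule, `CC[N:2]1[N:3]=[N:8][C@:6]2(C)C(=O)OC(=O)[C@:7]12C` in the ethyl member and `C[N:2]1[N:3]=[N:8][C@:6]2(C)C(=O)OC(=O)[C@:7]12C` in the methyl member. In it, a new five-membered ring of N2, N3, N8, C6 and C7 shares the C7-C6 bond with the ring of the left-hand side. The bonds N2-C7 and N8-C6 form. C7-C6 drops to a single bond, and N2-N3 drops to a single bond. The formal charges on N3 and N8 are gone. The changed group is bonded to N2 on both sides: on the left-hand side N2 is the end of the azide chain, on the right-hand side a ring atom joined to C7. On each side the group stands directly on an atom whose bonds change.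

At neither level is a structure relaxed again: reactants and products stand as optimised at B3LYP-D3(BJ)/def2-SVP; the four reaction energies are electronic energies, computed for the gas phase; either member's reaction energy is a difference between the separate, relaxed molecules of the two sides: right-hand side less left-hand side; a difference of 1.0 kcal/mol or less is too close to call; above that, the lower reaction energy is the more negative or less positive one.

For the reaction energy at M06-2X/def2-TZVP the calculation returns -18.0 kcal/mol for the ethyl member and -19.2 kcal/mol for the methyl member; the difference comes to 1.2 kcal/mol, and the lower value belongs to the methyl member.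

The ethyl member has a reaction energy of -22.4 kcal/mol at ωB97M-V/def2-TZVP, the methyl member one of -23.3 kcal/mol; the two differ by 0.9 kcal/mol: too close to call.

The difference, the methyl member's reaction energy less the ethyl member's, is what a formal exchange would cost or give: the methyl member's reaction forwards together with the ethyl member's backwards.

As the level changes, the ethyl member's reaction energy shifts by -4.4 kcal/mol, the methyl member's by -4.1 kcal/mol; the difference between the two changes by 0.3 kcal/mol, from -1.2 kcal/mol to -0.9 kcal/mol.

In this class, where 490 pairs of 505 reactions are counted, signs aside, the median is 3.4 kcal/mol for a reaction energy's shift and 0.2 kcal/mol for a difference's change, and 0.4 kcal/mol bounds the change in eight pairs out of ten; a lower member can be named at M06-2X/def2-TZVP in 333 pairs: at ωB97M-V/def2-TZVP the same member is lower in 317, the other in none, and the call is too close in 16; that count includes this pair.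

For one more pair from the class, no correction is applied: the difference at M06-2X/def2-TZVP is taken over at ωB97M-V/def2-TZVP, and eight times out of ten that misses by 0.4 kcal/mol or less; of the 333 ranked pairs the ranking survives in 317; one reaction energy alone shifts by 3.4 kcal/mol in the median, at least double the 0.2 kcal/mol of a difference; what is measured is the change of level, not the error of either level.

Carried over unchanged, this pair's difference would be off by 0.3 kcal/mol, within the 0.4 kcal/mol allowed; at M06-2X/def2-TZVP the lower reaction energy belongs to the methyl member; at ωB97M-V/def2-TZVP the call is too close.

How often such an estimate holds was counted on some computed cases of the class; for further cases it may hold less often.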